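`Fc1c(F)c(F)c([C:9]#[CH:4])c(F)c1F.Cl[B:1](Cl)[Cl:2]`

Exam question: which number is "the barrier" of the step below, when one saddle point can be quoted in several ways?

The alkyne carbon C9 carries the pentafluorophenyl ring, and the terminal alkyne carbon C4 carries one hydrogen. Boron B1 carries three chlorine atoms, one of them Cl2. The reaction as drawn is `Fc1c(F)c(F)c([C:9]#[CH:4])c(F)c1F.Cl[B:1](Cl)[Cl:2]>>Fc1c(F)c(F)c(/[C:9](=[CH:4]/[Cl:2])[B:1](Cl)Cl)c(F)c1F`. As drawn, from left to right, this step is a haloboration of an alkyne, boron and the halogen adding to one side over four centres. C9-B1 forms, C4-Cl2 forms and B1-Cl2 breaks in the same step, and the triple bond C9-C4 drops to a double bond. In the product, C9 carries the boron atom with its two remaining chlorine atoms, and C4 carries Cl2 and the hydrogen.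

How high is the saddle point of this step? How does that height read in each kind of energy and at each level of theory? Where does the step end?

What follows is electronic energy at ωB97M-V/def2-TZVP on geometries from B3LYP-D3(BJ)/def2-SVP in the gas phase, with each barrier counted from the separated molecules, wherever nothing else is named. The starting value is a barrier of 24.1 kcal/mol at ωB97M-V/def2-TZVP//B3LYP-D3(BJ)/def2-SVP in the gas phase, in electronic energy, above the separated molecules.

Now the kind of energy. Zero-point energy brings a barrier of 24.3 kcal/mol at ωB97M-V/def2-TZVP//B3LYP-D3(BJ)/def2-SVP in the gas phase, in electronic energy with zero-point energy, above the separated molecules. Enthalpy brings a barrier of 24.1 kcal/mol at ωB97M-V/def2-TZVP//B3LYP-D3(BJ)/def2-SVP in the gas phase, in enthalpy, above the separated molecules. The free energy of activation is the Gibbs free energy of the saddle point minus that of the separated molecules, at the same temperature and standard state. The harmonic treatment gives a barrier of 35.9 kcal/mol at ωB97M-V/def2-TZVP//B3LYP-D3(BJ)/def2-SVP in the gas phase, in free energy (harmonic, 1 atm), above the separated molecules. Changing the standard state gives a barrier of 34.0 kcal/mol at ωB97M-V/def2-TZVP//B3LYP-D3(BJ)/def2-SVP in the gas phase, in free energy (harmonic, 1 M), above the separated molecules. Treating the low modes after Grimme gives a barrier of 37.1 kcal/mol at ωB97M-V/def2-TZVP//B3LYP-D3(BJ)/def2-SVP in the gas phase, in free energy (low modes after Grimme, 1 atm), above the separated molecules. With that treatment and the other standard state, the calculation arrives at a barrier of 35.2 kcal/mol at ωB97M-V/def2-TZVP//B3LYP-D3(BJ)/def2-SVP in the gas phase, in free energy (low modes after Grimme, 1 M), above the separated molecules.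

Next comes the level of theory. Level after level on the same structures (the saddle point and the minima on both sides, from B3LYP-D3(BJ)/def2-SVP), the barrier in electronic energy above the separated molecules in the gas phase reads 20.7 kcal/mol at B3LYP-D3(BJ)/def2-SVP, 29.5 kcal/mol at B3LYP/6-31G(d), 23.6 kcal/mol at M06-2X/6-31G(d) and 24.1 kcal/mol at ωB97M-V/def2-TZVP. With B3LYP-D3(BJ)/def2-SVP as the reference, B3LYP/6-31G(d)//B3LYP-D3(BJ)/def2-SVP gives a barrier, counted from the separated molecules, that is 8.8 kcal/mol higher, in electronic energy in the gas phase. With B3LYP-D3(BJ)/def2-SVP as the reference, M06-2X/6-31G(d)//B3LYP-D3(BJ)/def2-SVP gives a barrier, counted from the separated molecules, that is 2.9 kcal/mol higher, in electronic energy in the gas phase.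

What does a continuum medium do to the barrier? For acetonitrile, the barrier, counted from the separated molecules, falls by 3.3 kcal/mol on the way from the gas phase into a conductor-like polarizable continuum model of acetonitrile, at B3LYP-D3(BJ)/def2-SVP, in electronic energy. In the second model, the barrier, counted from the separated molecules, falls by 3.4 kcal/mol on the way from the gas phase into the SMD (solvation model based on density) continuum model of acetonitrile, at B3LYP-D3(BJ)/def2-SVP, in electronic energy. For toluene, the barrier, counted from the separated molecules, falls by 1.7 kcal/mol on the way from the gas phase into a conductor-like polarizable continuum model of toluene, at B3LYP-D3(BJ)/def2-SVP, in electronic energy. In the second model, the barrier, counted from the separated molecules, falls by 1.1 kcal/mol on the way from the gas phase into the SMD (solvation model based on density) continuum model of toluene, at B3LYP-D3(BJ)/def2-SVP, in electronic energy.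

Where does the step lead? The step has a reaction energy of -12.8 kcal/mol at B3LYP-D3(BJ)/def2-SVP in the gas phase, in electronic energy, between the minima at the two ends of the path. The calculation finds a reaction energy of -11.7 kcal/mol at ωB97M-V/def2-TZVP//B3LYP-D3(BJ)/def2-SVP in the gas phase, in electronic energy, between the minima at the two ends of the path.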